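The bonds to be made and broken carry their atom labels in the reaction as drawn: `C[C:3](C)([C:8]#N)[C:9](=O)[NH:5]N>>C[C:3](C)=[C:9]=O.N#[C:8][NH:5]N`. This step is classed by the bonds that change in it: a carbon-nitrogen bond forms, a carbon-carbon bond breaks, a carbon-nitrogen bond breaks and a carbon-carbon single bond becomes a double bond; the other members are steps that start from one molecule, taken from two public data sets and computed anew, that share this pattern. For the class it counts which bonds change and which of them share an atom, nothing else in the molecule; no member has more than 10 non-hydrogen atoms.

The reactant is one open-chain molecule, an acyl hydrazide. Its C3 is a quaternary carbon that bears two methyl groups, the cyano group through C8, and the carbonyl carbon C9. C9 carries the carbonyl oxygen and N5, and N5 carries one hydrogen and a terminal amino group. C3 and N5 are both attached to C9, and C8 is attached to C3, so N5 and C8 stand three bonds apart along the chain. One new bond forms, N5-C8, and two break, C3-C8 and N5-C9. C3-C9 rises to a double bond. At the saddle point, the reacting atoms C3, C8, N5 and C9 form a ring of four atoms. Two separate molecules result. One is dimethylketene, in which C9 now bears only C3 and the oxygen. The other is a cyanohydrazine, in which N5 now bears the cyano group in place of the acyl group.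

The geometries come from B3LYP-D3(BJ)/def2-SVP; the barriers, electronic energies in the gas phase, count from the minimum at the reactant end of the path. The barrier of this step: 85.6 kcal/mol at B3LYP/def2-SVP; 85.4 kcal/mol at B3LYP-D3(BJ)/def2-SVP; the move, -0.2 kcal/mol. Of its class 419 steps are computed alike: for them that move has a median of -0.5 kcal/mol, and eight of ten lie between -1.5 kcal/mol and +0.1 kcal/mol: this step lies inside that span. A small median move, -0.5 kcal/mol: the allowance is what to mind; what carries over to a next step computed alike is the barrier at B3LYP/def2-SVP plus the class's median, with an allowance of 1.0 kcal/mol, as an estimate of the barrier at B3LYP-D3(BJ)/def2-SVP: eight of ten or more of the counted steps lay inside. With nothing added this step's barriers at B3LYP/def2-SVP and at B3LYP-D3(BJ)/def2-SVP lie 0.2 kcal/mol apart; the sum with the median, 85.1 kcal/mol, is 0.3 kcal/mol off, within the allowance; for this one step adding the median widens the miss. This step is itself among the 419 steps counted.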